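`C[C@@H](O)[C@@H:3]1[O:5][CH2:1]1>>C[C@@H](O)[C-:3]=[O+:5][CH3:1]` and `C[c:9]1o[c:11](O)[cH:10][c:4]1N>>C[C@@:9]12O[C@:11]1(O)[CH:10]=[C:4]2N` are the first reaction and the second reaction of this comparison. Each turns one molecule into an isomer of itself, and the two share no molecule.

The first reaction starts from `C[C@@H](O)[C@@H:3]1[O:5][CH2:1]1`, an epoxide. Its three-membered ring holds one oxygen and two carbons. The ring atoms are C3, O5 and C1. C1 is a methylene group. C3 carries the hydrogen H3 and, outside the ring, a carbon stereocentre that bears a methyl group and a hydroxy group. Four bonds change. H3 leaves C3 and goes to the neighbouring ring carbon: C3-H3 breaks and C1-H3 forms. The ring bond C3-C1 breaks in the same step, and the ring opens between its two carbons while O5 stays joined to each of them. C3-O5 rises to a double bond. The product `C[C@@H](O)[C-:3]=[O+:5][CH3:1]` is an open chain. C1, now with three hydrogens, is a methyl group on O5. O5 is drawn with a formal positive charge, and C3, which keeps two neighbours and has given up its hydrogen, with a formal negative one. The side chain comes through unchanged, with its methyl group, its hydroxy group and its stereocentre, whereas C3 is a stereocentre in the reactant alone. At the transition state three of the four named atoms form a ring, and a bond that changes lies outside it.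

All barriers here stand at ωB97M-V/def2-TZVP on geometries from B3LYP-D3(BJ)/def2-SVP in the gas phase; each barrier is counted from the minimum at the reactant end of the path. Temperature 298.15 K; zero-point and thermal terms from a frequency calculation at B3LYP-D3(BJ)/def2-SVP. The barrier of the first reaction, kind by kind, in kcal/mol: 76.0 (electronic energy), 72.5 (with zero-point energy), 72.5 (enthalpy), 72.4 (free energy, harmonic, 1 atm), 72.4 (free energy, low modes after Grimme, 1 M).

The second reaction starts from `C[c:9]1o[c:11](O)[cH:10][c:4]1N`, a furan with three substituents. Its five-membered ring holds one oxygen and four carbons. C9 and C11 are the two carbons next to the ring oxygen: C9 bears a methyl group, C11 a hydroxy group. C4, joined to C9, bears an amino group, and C10, between C4 and C11, bears the one hydrogen of the ring. One bond forms and none breaks. C11-C9 forms across the ring, between the two carbons that flank the oxygen. C11-C10 drops to a single bond, C4-C10 rises to a double bond, and C9-C4 drops to a single bond. The product `C[C@@:9]12O[C@:11]1(O)[CH:10]=[C:4]2N` is bicyclic. A three-membered ring of the oxygen and two carbons shares one edge with a four-membered ring of carbons, which holds the one double bond that is left. C9 and C11 have become stereocentres with four single bonds each. The seven bonds to hydrogen stand in the product on the atoms that held them at the start: three in the methyl group, two in the amino group, one in the hydroxy group and one on C10.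

The barrier of the second reaction, kind by kind, in kcal/mol: 77.9 (electronic energy), 75.3 (with zero-point energy), 75.2 (enthalpy), 75.6 (free energy, harmonic, 1 atm), 75.6 (free energy, low modes after Grimme, 1 M). Moving the standard state from 1 atm to 1 M leaves both free-energy barriers as they are: in each reaction one species goes in and one saddle point comes out. The low modes' treatment after Grimme moves the first reaction's barrier by 0.0 and the second's by 0.0 kcal/mol in the last step, apart from the standard state.

Read off the drawings, the two reactions have several things in common. Each turns on a three-membered ring of one oxygen and two carbons: the first reaction opens one, the second reaction builds one. Each molecule bears a methyl group and a hydroxy group that stay where they are. In much else the two differ. The first reaction ends with no ring, the second reaction with two. The reactant of the first reaction is saturated and has two stereocentres; the reactant of the second reaction has two double bonds in its ring, an amino group, and stereocentres in its product alone. The product of the first reaction is drawn with formal charges, the product of the second reaction with neutral atoms throughout. On the count of molecules and on the part that hydrogen takes, in the first reaction a hydrogen is among the atoms whose bonds form or break, in the second reaction none is; both start from one molecule and end as one.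

For the epoxide opening and the furan closure set side by side, the calculation finds that in electronic energy the second reaction's barrier is the higher by 1.9 kcal/mol, in free energy (low modes after Grimme, 1 M) by 3.2 kcal/mol: the gap has grown by 1.3 kcal/mol. H3 goes from one carbon to another, and in the calculation -3.5 kcal/mol is the first reaction's zero-point step; the 830 reactions from one molecule, where a hydrogen goes from carbon to carbon, have a median of -3.7, with the first tenth at -5.2 and the last at -2.7 kcal/mol: it lies between the two tenths. Ring closure between C11 and C9 joins two carbon atoms, and the second reaction's zero-point step, -2.6 kcal/mol, lies between the first and the last tenth of the 5,257 reactions from one molecule with no hydrogen among the atoms whose bonds form or break: median -1.9, first and last tenth -3.3 and -0.8 kcal/mol. Taking the epoxide and the furan in turn, adding zero-point energy moves the first reaction's barrier by -3.5 and the second reaction's by -2.6 kcal/mol: the first reaction's step is the lower by 0.9 kcal/mol. Counted off the drawings, the epoxide has eight bonds to hydrogen and the furan seven; above 2,500 cm-1 the first reaction has eight modes in the reactant and seven at the saddle point, the second seven and seven; in both the first count equals the number of bonds to hydrogen atoms. The bond C3-H3 breaks and C1-H3 forms on the way through the saddle point, and of the two zero-point steps the modes above 2,500 cm-1 give -4.5 in the first reaction and -0.3 kcal/mol in the second, 4.2 kcal/mol apart, the lower in the first reaction; all other modes together give +1.0 in the first and -2.3 kcal/mol in the second. The zero-point step is the lower where a hydrogen is among the atoms whose bonds form or break, as in 79 of 100 pairs of this kind. The modes above 2,500 cm-1 are the stretches of the bonds to hydrogen; in the first reaction the hydrogen whose bond breaks has no such stretch at the saddle point, and that stretch's zero-point energy comes off the barrier.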